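What could the forecaster see? The two drawn structures, the list of bonds that change, the method and the medium. No energy, no length, no geometry of the saddle point. I start from the same place.

The reactant is `[cH:4]1[cH:1]c[n:8][n:7][cH:6]1`, a six-membered ring with two neighbouring nitrogens, N7 and N8. In labels it is `c1[n:8][n:7][cH:6][cH:4][cH:1]1`. H4 sits on C4. C4 is joined to C6, and C6 is joined to N7. The product is `C1=[N:8][N-:7][CH2:6][C+:4]=[CH:1]1`. Now the former H4 sits on C6. C4 carries a formal positive charge and no hydrogen. N7 carries a formal negative charge. So I commit to the bookkeeping. C4-H4 breaks. C6-H4 forms. The hydrogen moves from one carbon to its neighbour, and C4, C6 and H4 make a ring of three atoms at the saddle point.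

Now the forecast. The forecaster reasoned that the whole cost would be that of breaking a strong ring carbon-hydrogen bond while the new one is only partly made. It expected the product to give little back, because the ring would lose its cyclic stabilisation and become strongly polarised. The forecaster thought that the nitrogen pair could help slightly but could not compensate. On that reasoning it expected a very costly step and guessed its barrier from there. The forecaster inferred that the transition state should lie late. It pictured H4 bridging both carbons, with both distances expected to be stretched. It guessed that H4 would be well detached from C4 and already closer to C6.

Now the calculation. I take the geometry before anything else. At the start the calculation gives C4-H4 at 1.09 Å at the reactant end of the path. The saddle point shows 1.24 Å for C6-H4 and 1.49 Å for C4-H4 at the transition state. At the far end the calculation gives C6-H4 at 1.10 Å at the product end of the path. The saddle point carries a single imaginary frequency of 1186i cm-1. On the course of the path, the path has a single stage.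

How far have the two bonds changed there? I need a convention: by bond order is meant the Wiberg bond order in the IAO basis, by charge the IAO charge, at B3LYP-D3(BJ)/def2-SVP. The calculation gives a bond order of 0.31 for C4-H4 at the transition state and a bond order of 0.59 for C6-H4. In terms of progress, C4-H4 has made 69% of its change in bond order, and C6-H4 has made 65% of its change in bond order. At the transition state, C4-H4 and C6-H4 are about equally far along. The hydrogen itself I check by charge. The calculation puts 0.15 e on H4 at the reactant end of the path and 0.24 e on H4 at the transition state.

Now the height. One convention again: what follows is electronic energy at ωB97M-V/def2-TZVP on geometries from B3LYP-D3(BJ)/def2-SVP in the gas phase wherever nothing else is named, with each barrier counted from the minimum at the reactant end of the path. The calculation gives a barrier of 97.0 kcal/mol in electronic energy above the minimum at the reactant end of the path at ωB97M-V/def2-TZVP//B3LYP-D3(BJ)/def2-SVP in the gas phase. For the step as a whole it gives a reaction energy of 85.3 kcal/mol in electronic energy between the minima at the two ends of the path at ωB97M-V/def2-TZVP//B3LYP-D3(BJ)/def2-SVP in the gas phase.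

I go through the guesses one by one. On the height: the blind forecast of 82.0 kcal/mol for the barrier in electronic energy above the minimum at the reactant end of the path at ωB97M-V/def2-TZVP//B3LYP-D3(BJ)/def2-SVP in the gas phase came out 15.0 kcal/mol too low. On the place of the saddle point along the path: the blind forecast that the transition state would be late holds: this is a late transition state. On the new bond to hydrogen: the blind forecast of 1.28 Å for C6-H4 at the transition state came out 0.04 Å too long, which counts as a hit. On the old bond to hydrogen: the forecast of 1.42 Å for C4-H4 came out 0.07 Å too short, which counts as a hit.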